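`Cl[C:6][CH2:8]c1ccco1`

Good, let us start with the drawing, because you can read a lot off it. Which groups sit on the reacting atoms? C6 has only two bonds drawn on the left, one to a chlorine and one to its neighbour C8. C8 has four single bonds there: to C6, to a furan ring, to H8 and to one other hydrogen. The ring is joined to C8 through the ring carbon next to the oxygen. It has five atoms, four carbons and one oxygen, and it is drawn alike on both sides of the arrow. How many hydrogens does C6 carry on the left? None. H8 is the atom to watch. Here is the step as drawn: `Cl[C:6][CH2:8]c1ccco1>>Cl/[CH:6]=[CH:8]/c1ccco1`.

Now read the right-hand side. C6 bears the chlorine and the former H8, C8 bears the ring and its other hydrogen, and a double bond joins the two carbons. The chlorine stays on C6 and the ring stays on C8 on both sides of the arrow.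

As drawn, from left to right, this step is a 1,2-shift of hydrogen in a singlet carbene.

Which bonds change, then? You can count them off the drawing. H8-C8 breaks, H8-C6 forms, and C8-C6 rises to a double bond. One atom, H8, moves between two neighbouring carbons.

You have the structures, so let us fix the terms for all that comes. Unless something else is named, an energy here is an electronic energy at B3LYP-D3(BJ)/def2-SVP in the gas phase, and a barrier is counted from the minimum at the reactant end of the path. The bond orders are of Wiberg's kind, in the IAO basis and the charges are IAO charges.

Walk along the path with me, and keep your eye on H8-C6 and H8-C8. At 28% of the stretch of the path in which the bonds change the electronic energy at B3LYP-D3(BJ)/def2-SVP in the gas phase is 5.2 kcal/mol above the minimum at the reactant end of the path, with H8-C6 at 1.57 Å (bond order 0.21), H8-C8 at 1.18 Å (0.68).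

Where does the transition state lie? The transition state comes at 48% of the stretch of the path in which the bonds change.

How far have the bond changes come there? Judged by how far the bond changes have come at the transition state, 41% on average (under 40% early, over 60% late), the transition state is central; the per cent of the stretch says where it lies on the way, which is another measure.

And how high is that transition state? The calculation gives a barrier in electronic energy above the minimum at the reactant end of the path at B3LYP-D3(BJ)/def2-SVP in the gas phase that comes to 7.5 kcal/mol. Beside it stands a barrier in electronic energy above the minimum at the reactant end of the path at ωB97M-V/def2-TZVP//B3LYP-D3(BJ)/def2-SVP in the gas phase that comes to 8.2 kcal/mol.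

The path has a single stage.

Now go on along the path and look at H8-C6 and H8-C8 once more. At 76% of the stretch of the path in which the bonds change the electronic energy at B3LYP-D3(BJ)/def2-SVP in the gas phase is 2.2 kcal/mol below the minimum at the reactant end of the path, with H8-C6 at 1.20 Å (bond order 0.74), H8-C8 at 1.53 Å (0.18).

At 76% of that stretch the path is not yet at its end: the energy there lies 63.7 kcal/mol above the minimum at the product end of the path. The whole step has a reaction energy of -65.9 kcal/mol in electronic energy between the minima at the two ends of the path at B3LYP-D3(BJ)/def2-SVP in the gas phase.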